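How far along its path does the saddle point of this step lie, and where does that stand among steps of its kind?

Let us begin with the groups on the reacting atoms, as drawn in `CC[CH2:2][N+:7]#[C-:9]>>CC[CH2:2][C:9]#[N:7]`. The step drawn here, read from left to right, is a rearrangement of an isocyanide to a nitrile.

Take the left side atom by atom, then the right side. Three atoms carry labels that matter here: C2, N7 and C9. C2 is a methylene carbon. It bears two hydrogens and an ethyl group, and with that ethyl group it makes up an unbranched propyl group. The chain beyond C2 holds carbon and hydrogen alone, with no heteroatom, no ring, no multiple bond and no branch.

On the left, C2 is bonded to N7, and N7 is joined by a triple bond to C9. N7 carries a formal positive charge and C9 a formal negative charge. C9 is the terminal atom of the molecule on this side, and it bears no hydrogen and no substituent.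

On the right, C2 is bonded to C9, and C9 is joined by a triple bond to N7. N7 is now the terminal atom, and the drawing carries no formal charges.

Now count what changes. One bond forms, C2-C9, and one bond breaks, C2-N7, in the same step. C2 keeps its two hydrogens and its ethyl group and exchanges one neighbour for another: N7 on the left, C9 on the right. The two atoms it exchanges are bonded to each other on both sides of the arrow, and the carbon-nitrogen triple bond is drawn the same way in both structures. C9 goes from one neighbour to two, and N7 goes from two neighbours to one. Each side holds four carbons, seven hydrogens and one nitrogen, so nothing enters and nothing leaves.

A path was followed from the saddle point down to both ends, the isocyanide on one side and the nitrile on the other. Along it, C2-C9 and C2-N7 are the two bonds to watch.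

A bond's progress is the share made of its change in Wiberg bond order from end to end of the path; the energies, electronic, in the gas phase, at B3LYP-D3(BJ)/def2-SVP, count from the minimum at the reactant end of the path. 43.4 kcal/mol is the barrier, -20.0 kcal/mol the reaction energy. The saddle point has C2-C9 at 1.82 Å (bond order 0.53) and C2-N7 at 1.88 Å (bond order 0.44). At the saddle point the two forming and breaking bonds have come 53% of their way on the mean; its class, 195 steps computed alike, has a median of 61%, with eight of ten from 53% to 62%: this step lies at the lower edge of that span, within a point of its end. Three classes, computed alike and ordered by their median reaction energies, each with that median and, behind it, the median of how far the bonds have come at its saddle points: a 1,3-dipolar cycloaddition of an azomethine ylide to an alkene, 258 steps: -43.0 kcal/mol, 27%; this step's class, 195 steps: -19.3 kcal/mol, 61%; a Chugaev elimination, 42 steps: +2.6 kcal/mol, 45%. On a next step of this step's class allow for 8 points to either side of the class's median: eight of ten or more of its steps lie within that.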